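Let us start with what the drawing tells us. The reactant is `[H]/N=[C:5]1\[C-:9](O)[C@@H:2](C)[NH2+:6]1`. Its ring has four members: C5, C9, C2 and N6. C5 carries an imine nitrogen outside the ring, joined by a double bond. C9 carries a hydroxyl group and a formal negative charge. C2 carries a methyl group and one hydrogen. N6 carries two hydrogens and a formal positive charge, and it sits between C5 and C2. So the two formal charges stand on ring atoms that are not bonded to each other; each of them is bonded to both C5 and C2.

Now we look at the product, `[H]/N=[C:5](\[C:9](O)=[CH:2]\C)[NH2:6]`. The ring is gone and neither formal charge is left. N6 stays on C5 as an amino group. N6-C2 breaks. C9-C2 rises to a double bond, with the hydroxyl group at one end of it and the methyl group at the other. The imine on C5 is drawn as it was. The whole step on one line is `[H]/N=[C:5]1\[C-:9](O)[C@@H:2](C)[NH2+:6]1>>[H]/N=[C:5](\[C:9](O)=[CH:2]\C)[NH2:6]`. At the saddle point the reacting atoms form a ring of four atoms, the same four labels we began with.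

For a barrier we need geometries, and then a level of theory for the energy. We fix the convention once: what follows is electronic energy at B3LYP-D3(BJ)/def2-SVP in the gas phase wherever nothing else is named, with each barrier counted from the minimum at the reactant end of the path. The saddle point and the minima on both sides come from that level; each other level is a single point on those structures.

What is open, then? How high is the climb out of the reactant minimum? What does the number become when we keep the structures and change the level? And what does the dispersion term alone do to it?

We take the levels in the order of their names. For the barriers the calculation gives the following: with the saddle point and the minima on both sides kept as optimised at B3LYP-D3(BJ)/def2-SVP, the barrier in electronic energy above the minimum at the reactant end of the path in the gas phase comes to 12.0 kcal/mol at B3LYP-D3(BJ)/def2-SVP, 11.8 kcal/mol at B3LYP/def2-SVP, 15.1 kcal/mol at M06-2X/def2-TZVP and 14.0 kcal/mol at ωB97M-V/def2-TZVP.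

The reaction energy comes next, and we go through the same levels. At the geometry's own level the calculation gives a -59.4 kcal/mol reaction energy in electronic energy between the minima at the two ends of the path at B3LYP-D3(BJ)/def2-SVP in the gas phase. With the dispersion term left out it gives a -59.6 kcal/mol reaction energy in electronic energy between the minima at the two ends of the path at B3LYP/def2-SVP//B3LYP-D3(BJ)/def2-SVP in the gas phase. The next level in our order gives a -57.9 kcal/mol reaction energy in electronic energy between the minima at the two ends of the path at M06-2X/def2-TZVP//B3LYP-D3(BJ)/def2-SVP in the gas phase. The remaining one gives a -57.5 kcal/mol reaction energy in electronic energy between the minima at the two ends of the path at ωB97M-V/def2-TZVP//B3LYP-D3(BJ)/def2-SVP in the gas phase.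

Now we come to the shifts of the barrier against the geometry's own level. For the dispersion term, at B3LYP-D3(BJ)/def2-SVP, in electronic energy, the D3(BJ) dispersion term moves the barrier, counted from the minimum at the reactant end of the path, by 0.2 kcal/mol, which counts as about the same. For the next level, in electronic energy in the gas phase, the change from B3LYP-D3(BJ)/def2-SVP to M06-2X/def2-TZVP//B3LYP-D3(BJ)/def2-SVP raises the barrier, counted from the minimum at the reactant end of the path, by 3.1 kcal/mol. And for the remaining level, in electronic energy in the gas phase, the change from B3LYP-D3(BJ)/def2-SVP to ωB97M-V/def2-TZVP//B3LYP-D3(BJ)/def2-SVP raises the barrier, counted from the minimum at the reactant end of the path, by 2.1 kcal/mol.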